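`CC(C)(C)[S@:2](=[O:1])[S:6][CH2:3]c1cccc(F)c1`

Notes to self on this step, starting with what sits at the reacting atoms: S2 carries a tert-butyl group, C3 carries a fluorophenyl ring with the fluorine meta to the ring carbon joined to C3, and the two sulfur atoms S2 and S6 are bonded to each other. The whole step as drawn: `CC(C)(C)[S@:2](=[O:1])[S:6][CH2:3]c1cccc(F)c1>>CC(C)(C)[S:2][OH:1].Fc1cccc([CH:3]=[S:6])c1`.

The step drawn here, read from left to right, is a syn elimination of a thiosulfinate over five centres, giving a thiocarbonyl compound and a sulfenic acid.

Left side, one molecule, the thiosulfinate. S2 has three neighbours: the tert-butyl carbon, O1 through a double bond, and S6 through a single bond, and the drawing marks a definite configuration at S2. S6 links S2 to C3. C3 is a methylene carbon with two hydrogens, one of them named H3, and it is bonded to S6 and the ring.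

Right side, two molecules. One is the sulfenic acid: S2 has two neighbours, the tert-butyl carbon and O1, and O1 bears the former H3. The other is the thiocarbonyl compound, a thioaldehyde: C3 has one hydrogen, the fluorophenyl ring and S6.

Now the bonds. H3 passes from C3 to O1: H3-O1 is the new bond, and H3-C3 breaks. S6-S2 breaks as well, which separates the two product molecules. C3-S6 rises to a double bond, and S2-O1 drops to a single bond. At the transition state the reacting atoms H3, O1, S2, S6 and C3 form a ring of five atoms.

Each reaction energy is taken between the separate, relaxed molecules of the two sides; both levels are run on one set of geometries, from B3LYP-D3(BJ)/def2-SVP; all energies are electronic energies in the gas phase. At B3LYP-D3(BJ)/def2-SVP this step's reaction energy is 14.5 kcal/mol; at ωB97M-V/def2-TZVP it is 18.6 kcal/mol: the reaction energy shifts by +4.1 kcal/mol. Over 96 counted steps of this class, the same change of level shifts the reaction energy by +4.5 kcal/mol in the median, by +2.8 kcal/mol to +6.2 kcal/mol in eight of ten; this step is among those counted and lies inside that span. For a further step of this class, its reaction energy at B3LYP-D3(BJ)/def2-SVP plus 4.5 kcal/mol stands for the one at ωB97M-V/def2-TZVP, allowing 1.7 kcal/mol (how far that span reaches from its median); the margin tells how well the one level can stand in for the other in this class, not how accurate either is. Applied to this step, the rule turns 14.5 kcal/mol into 19.0 kcal/mol (plus 4.5 kcal/mol); the value computed at ωB97M-V/def2-TZVP is 18.6 kcal/mol; the difference, 0.4 kcal/mol, is inside the margin; if the 4.5 kcal/mol is left out, the gap comes to 4.1 kcal/mol.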